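`CCOc1ccc(/[N:9]=[CH:1]/[C:3](C)=[N+:7]=[N-:5])cc1`

An ethoxyphenyl group sits on the imine nitrogen N9, a hydrogen on the imine carbon C1, and a methyl group on the diazo carbon C3 in the step `CCOc1ccc(/[N:9]=[CH:1]/[C:3](C)=[N+:7]=[N-:5])cc1>>CCOc1ccc(-[n:9]2[cH:1][c:3](C)[n:7][n:5]2)cc1`. The step drawn here, read from left to right, is a ring closure of an alpha-diazoimine to a 1,2,3-triazole.

The reactant is an open chain of five atoms. N9 is doubly bonded to C1, C1 is singly bonded to C3, C3 is doubly bonded to N7, and N7 is doubly bonded to the end atom N5. The drawing places a positive formal charge on N7 and a negative formal charge on N5, and N5 has N7 as its one neighbour. On the benzene ring, the ethoxy group stands para to N9. The product is a triazole and carries no formal charges. Its ring has five members, three of them nitrogen and two of them carbon. The new bond is N9-N5, which joins the two ends of the chain. No bond is gone on the product side. N9 now has three neighbours, namely C1, N5 and a carbon of the benzene ring, and N5 has two, N7 and N9. With the ring written in alternating single and double bonds, N9-C1 and C3-N7 each drop to a single bond and C1-C3 rises to a double bond. The methyl group stays on C3, now a ring carbon bonded to N7, and the hydrogen on C1 is the one hydrogen on the new ring.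

All energies are electronic energies in the gas phase; both levels are run on one set of geometries, from B3LYP-D3(BJ)/def2-SVP; a reaction energy is the difference between the minima at the two ends of the path. At B3LYP-D3(BJ)/def2-SVP this step's reaction energy is -21.7 kcal/mol; at ωB97M-V/def2-TZVP it is -27.1 kcal/mol; that is a shift of -5.4 kcal/mol. Among the 38 steps counted for this class, the median shift is -5.1 kcal/mol and eight of ten fall between -5.4 kcal/mol and -4.7 kcal/mol; among those counted, this step lies at the lower end of that span. For a further step in this class, take 5.1 kcal/mol off its reaction energy at B3LYP-D3(BJ)/def2-SVP to estimate the one at ωB97M-V/def2-TZVP; the margin is 0.4 kcal/mol, that span's farthest reach from its median; such a margin covers the move from one level to the other and says nothing of the error left at the second. This step by the rule: -21.7 kcal/mol less 5.1 kcal/mol comes to -26.8 kcal/mol; at ωB97M-V/def2-TZVP the calculation gives -27.1 kcal/mol; 0.3 kcal/mol apart, inside the margin.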